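The bonds at stake in `C/[C:6](=[CH:1]\O)[CH2:4][N:9]=O>>C[C:6]1([N:9]=O)[CH:1](O)[CH2:4]1` are C4-C1, C6-N9, C4-N9 and C6-C1. In this step a carbon-carbon bond forms, a carbon-nitrogen bond forms, a carbon-nitrogen bond breaks and a carbon-carbon double bond becomes a single bond; the steps of its class, steps that start from one molecule, taken from two public data sets and computed anew, all share this pattern of bonds between the same elements. Membership goes by the changing bonds and by which of them share an atom, not by what else the molecule bears; the largest member has 10 non-hydrogen atoms. The reactant is an open-chain enol with three carbons in its backbone, and its double bond joins C6 to C1. C1 bears the hydroxyl group and one hydrogen. C6 bears a methyl group and the methylene carbon C4. C4 bears two hydrogens and the nitroso group, attached through its nitrogen N9, which is doubly bonded to oxygen. N9 stands one atom away from C6, and C4 stands one atom away from C1. The nitroso group passes from C4 to the neighbouring carbon: C4-N9 breaks and C6-N9 forms. In the same step, C4-C1 forms at the other end of the double bond, and C6-C1 drops to a single bond. At the saddle point the reacting atoms form a ring of four atoms. The product is a cyclopropane whose three-membered ring consists of C1, C4 and C6: C6 now carries the methyl and nitroso groups, C1 the hydroxyl group and its hydrogen, and C4 is a ring methylene. Barriers from the minimum at the reactant end of the path, in electronic energy, in the gas phase, on geometries optimised at B3LYP-D3(BJ)/def2-SVP. 68.9 kcal/mol at M06-2X/def2-TZVP, 68.5 kcal/mol at ωB97M-V/def2-TZVP: this step's barrier moves by -0.4 kcal/mol between the two. The class's own record, 182 steps computed alike: a median move of -1.1 kcal/mol, eight of ten from -2.2 kcal/mol to -0.2 kcal/mol: this step lies inside that span. For a next step computed alike expect the barrier at ωB97M-V/def2-TZVP within 1.1 kcal/mol of its barrier at M06-2X/def2-TZVP plus the class's median: eight of ten or more of the counted steps lay inside. With nothing added this step's barriers at M06-2X/def2-TZVP and at ωB97M-V/def2-TZVP lie 0.4 kcal/mol apart; the class's median added gives a sum of 67.8 kcal/mol, 0.7 kcal/mol away: within the allowance; here the barrier at M06-2X/def2-TZVP taken as it is lies nearer than the sum. This step is itself among the 182 steps counted.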